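The forecaster could see the drawn structures of one step and the list of bonds that change, with the level and the medium named. It could see no number from the calculation: no energy, no length and no bond order. The step as drawn is `C/[C:8](=[CH:2]/[C:3](c1ccoc1)=[O:4])[O:9][CH:6]=O>>C[C:8](/[CH:2]=[C:3](/c1ccoc1)[O:4][CH:6]=O)=[O:9]`.

The step drawn here, read from left to right, is a 1,5-shift of an acyl group between the two oxygens of an enol ester of a 1,3-dicarbonyl compound.

What do the drawings themselves settle? On the left, C8 bears a methyl group and is double-bonded to C2, and O9 on C8 carries the formyl carbon C6. C2 is joined to C3, which bears the furan ring and the carbonyl oxygen O4. On the right, the formyl carbon sits on O4. So O4-C6 forms and O9-C6 breaks. C3-C2 and C8-O9 each rise to a double bond, while O4-C3 and C2-C8 each drop to a single bond.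

What would the transition state look like from the structures alone? The forecaster pictured O4 attacking C6 while O9-C6 lengthened. It expected C6 to sit between the two oxygens. It expected a central transition state with nearly equal partial bonds.

How long would those partial bonds be? The forecaster reasoned that both would lie in the range of partial carbon-oxygen bonds at an acyl transfer saddle point. The methyl group on C8 and the furan ring on C3 were expected to set an asymmetry, and the forecaster reasoned that O9-C6 would be slightly longer than O4-C6.

What would the climb cost? The forecaster thought a formyl group would offer the easiest kind of approach to C6. It reasoned that O4 could reach that carbon along a nearly straight line. It argued that the carbonyl at C6 would still have to bend out of conjugation with both oxygens, and that the pi bonds would have to reorganize. The forecaster guessed a single barrier from these costs.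

How high is the barrier, then? Barriers are counted from the minimum at the reactant end of the path; unless something else is named they are given in electronic energy, in the gas phase, at ωB97M-V/def2-TZVP//B3LYP-D3(BJ)/def2-SVP. The barrier in electronic energy above the minimum at the reactant end of the path in the gas phase, always with the saddle point and the minima on both sides as optimised at B3LYP-D3(BJ)/def2-SVP, comes to 10.1 kcal/mol at B3LYP-D3(BJ)/def2-SVP, 9.6 kcal/mol at B3LYP-D3(BJ)/6-31G(d), 13.2 kcal/mol at M06-2X/6-311+G(d,p), 11.8 kcal/mol at ωB97X-D/def2-TZVP and 11.4 kcal/mol at ωB97M-V/def2-TZVP. The blind forecast of 28.0 kcal/mol for the barrier in electronic energy above the minimum at the reactant end of the path at ωB97M-V/def2-TZVP//B3LYP-D3(BJ)/def2-SVP in the gas phase lies 16.6 kcal/mol over the calculated value.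

What does the whole step cost, and does a continuum medium move the barrier? The step carries a 0.0 kcal/mol reaction energy in electronic energy between the minima at the two ends of the path at ωB97M-V/def2-TZVP//B3LYP-D3(BJ)/def2-SVP in the gas phase. Two polar and nonpolar cases can stand for the four models. Going from the gas phase to the SMD (solvation model based on density) continuum model of acetonitrile at B3LYP-D3(BJ)/def2-SVP, in electronic energy, moves the barrier, counted from the reactant at its lowest located minimum, by 0.1 kcal/mol, which counts as about the same. Going from the gas phase to the SMD (solvation model based on density) continuum model of toluene at B3LYP-D3(BJ)/def2-SVP, in electronic energy, moves the barrier, counted from the reactant at its lowest located minimum, by 0.3 kcal/mol, which counts as about the same.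

Next come the two bonds at C6. The breaking bond starts from O9-C6 at 1.37 Å at the reactant end of the path, and the optimised saddle point has O9-C6 at 1.68 Å at the transition state. The forecast of 1.96 Å for O9-C6 is 0.28 Å longer than the calculated value. The new bond appears at the saddle point as O4-C6 at 1.67 Å. The forecast of 1.90 Å for O4-C6 is 0.23 Å longer than the calculated value. That bond then settles at O4-C6 at 1.37 Å at the product end of the path. O4-C6 at the transition state, 1.67 Å, and O9-C6, 1.68 Å, are about the same.

How is the electron density shared out at the saddle point? The charges are IAO charges and the bond orders are of Wiberg's kind, in the IAO basis, at B3LYP-D3(BJ)/def2-SVP. The two oxygens begin with O4 with a charge of -0.44 e at the reactant end of the path and O9 with a charge of -0.32 e. They then carry O4 with a charge of -0.38 e at the transition state and O9 with a charge of -0.37 e. The formyl carbon has C6 with a charge of 0.42 e at the reactant end of the path and C6 with a charge of 0.42 e at the transition state.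

What has become of the chain between the oxygens? The saddle point shows C3-C2 with a bond order of 1.33 and O4-C3 with a bond order of 1.34. Around C8 stand C8-O9 with a bond order of 1.37 and C2-C8 with a bond order of 1.37.

How far has the transfer itself come? The two bonds at C6 show O4-C6 with a bond order of 0.54 and O9-C6 with a bond order of 0.54. O4-C6 has covered 52% of the way to its product bond order, and O9-C6 has covered 48% of the way to its product bond order. The two forming and breaking bonds have made 50% of their change in bond order on average. O4-C6 and O9-C6 are about equally far along at the transition state. Along the path the bonds change in one stage. The blind forecast that the transition state would be central holds: this is a central transition state.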